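Student: When this nitrone meets this small-ring alkene, which bonds change, how high is the barrier, and do the new bonds form one after the other?

Tutor: Let us go slowly and take the drawing as it stands: `C/[N+:2]([O-:7])=[CH:4]/c1cccc(Cl)c1.C[C:8]1=[CH:9]C1>>C[N:2]1[O:7][C@@:8]2(C)C[C@H:9]2[C@H:4]1c1cccc(Cl)c1`. Start on the left. C4 carries one hydrogen and a benzene ring with a chlorine in the meta position. C4 is double-bonded to N2, and N2 carries a methyl group, the formal positive charge and O7, which holds the formal negative charge. Now the other partner. It is a three-membered ring with one methyl group. Its double bond joins C8, which carries that methyl group, to C9, which carries one hydrogen. On the right, two new bonds stand: C4-C9 and O7-C8. As drawn, C4-N2 drops to a single bond, and C9-C8 drops to a single bond as well. A new ring thus runs through N2, O7, C8, C9 and C4, while C8 and C9 stay in the small ring. The chlorinated benzene ring stays on C4, and each methyl group stays on its own atom.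

The step drawn here, read from left to right, is a 1,3-dipolar cycloaddition of a nitrone to an alkene. The group on the reacting carbon of the ring sits under the dipole's middle atom, and the ring that holds the reacting double bond points away from that atom.

Two conventions come next. Unless something else is named, barriers are counted from the complex of the two partners and given in electronic energy, in the gas phase, at B3LYP-D3(BJ)/def2-SVP. The charges are IAO charges and the bond orders are of Wiberg's kind, in the IAO basis.

Now keep your eye on C4 and C9, and on O7 and C8. 3% of the way along the stretch of the path in which the bonds change, the electronic energy at B3LYP-D3(BJ)/def2-SVP in the gas phase lies 6.9 kcal/mol above the complex of the two partners; C4-C9 measures 2.73 Å (bond order 0.05), O7-C8 measures 2.56 Å (0.06).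

Where along this stretch does the transition state lie? The transition state lies at 39% of the stretch of the path in which the bonds change.

How high does it stand? The calculation finds a barrier of 13.1 kcal/mol at B3LYP-D3(BJ)/def2-SVP in the gas phase, in electronic energy, above the complex of the two partners. Beside it stands a barrier of 15.1 kcal/mol at ωB97M-V/def2-TZVP//B3LYP-D3(BJ)/def2-SVP in the gas phase, in electronic energy, above the complex of the two partners.

How far have the forming bonds come at the transition state? At the transition state the two forming bonds stand, on average, at 29% of their change in bond order; under 40% counts as early and over 60% as late, so it is early; the per cent of the stretch measures something else, the place on the way.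

And how do C4-C9 and O7-C8 compare with each other there? O7-C8 and C4-C9 are about equally far along at the transition state.

Look once more at the distances C4-C9 and O7-C8. 49% of the way along the stretch of the path in which the bonds change, the electronic energy at B3LYP-D3(BJ)/def2-SVP in the gas phase lies 11.7 kcal/mol above the complex of the two partners; C4-C9 measures 2.21 Å (bond order 0.41), O7-C8 measures 2.06 Å (0.39). From the point at 49% of that stretch the energy has 49.9 kcal/mol yet to fall to the minimum at the product end of the path. The whole step carries a -38.2 kcal/mol reaction energy at B3LYP-D3(BJ)/def2-SVP in the gas phase, in electronic energy, between the minima at the two ends of the path.

Do C4-C9 and O7-C8 change together or one after the other? Along the path C4-C9 and O7-C8 change together. In numbers, C4-C9 is half changed at 54% of the stretch of the path in which the bonds change, and O7-C8 is half changed at 55% of that stretch. The path has a single stage. With the geometries unchanged, a better level, ωB97M-V/def2-TZVP, gives this step a reaction energy of -47.8 kcal/mol.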